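Take nothing on trust; begin with the two partners still intact. One is `[H]/[N:4]=[O+:6]/[CH2-:1]`, a chain of three heavy atoms in which the methylene carbon C1 carries a formal negative charge, the middle oxygen O6 a formal positive charge, and the nitrogen N4 one hydrogen. The other is `O[CH:8](O)O`, a carbon C8 bearing three hydroxyl groups and the single hydrogen H8. The product is `O[C:8](O)(O)[CH2:1][O:6][NH2:4]`. Reading the two sides against each other gives the list of changes. C8-H8 breaks. N4-H8 forms, so the hydrogen ends on nitrogen. C8-C1 forms, so the carbon that gave up its hydrogen is joined to the methylene end. N4-O6 drops from a double to a single bond, and the formal charges vanish. The three hydroxyl groups stay on C8 throughout.

That is all the drawings tell. What has to be known beyond them? Where on the path does the transition state lie? How far has each of the three bonds that break or form come there? How high is the barrier? Does the path have one stage or several?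

To answer any of this, two conventions are needed. For the energies, the level is B3LYP-D3(BJ)/def2-SVP in the gas phase and the energies are given in electronic energy, unless something else is named; a barrier is counted from the complex of the two partners. For the bonds, by bond order is meant the Wiberg bond order in the IAO basis.

Now to the reactant end of the path. What to look at there is how close H8 stands to N4, how close C8 stands to C1, and whether C8 still holds its hydrogen. In the calculation, at 1% of the stretch of the path in which the bonds change the electronic energy at B3LYP-D3(BJ)/def2-SVP in the gas phase is 15.9 kcal/mol above the complex of the two partners, with C8-C1 at 2.90 Å (bond order 0.02), N4-H8 at 1.89 Å (0.07), C8-H8 at 1.10 Å (0.85).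

The next thing to ask about is the position of the summit. The computed path shows that the transition state lies at 38% of the stretch of the path in which the bonds change. A position alone says nothing about the state of the bonds, and a sceptic asks for that separately: judged by how far the bond changes have come, the transition state is central.

Do the three bonds stand equally advanced at that summit? The carbon-carbon bond can be set against each of the two bonds to hydrogen. Against the new bond to nitrogen, N4-H8 is further along than C8-C1 at the transition state. Against the old bond to carbon, at the transition state, C8-C1 is less advanced than C8-H8.

Is there any resting place between the transfer of H8 and the joining of the two carbons? On this point, the path runs in one stage.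

Then the product side of the summit. The things to check there are whether H8 has settled on N4, what remains between H8 and C8, and what distance still separates C8 from C1. The calculation finds that at 75% of the stretch of the path in which the bonds change the electronic energy at B3LYP-D3(BJ)/def2-SVP in the gas phase is 10.2 kcal/mol above the complex of the two partners, with C8-C1 at 2.15 Å (bond order 0.66), N4-H8 at 1.03 Å (0.87), C8-H8 at 2.03 Å (0.04).

One question is left: the height of the summit itself. The path has a barrier in electronic energy above the complex of the two partners at B3LYP-D3(BJ)/def2-SVP in the gas phase that comes to 35.8 kcal/mol. How does a second functional on the same geometries see it? It returns a barrier in electronic energy above the complex of the two partners at ωB97M-V/def2-TZVP//B3LYP-D3(BJ)/def2-SVP in the gas phase that comes to 34.9 kcal/mol.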